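Look at the reactant `C/[C:5](O)=[C:6](\N)[CH:4](O)[OH:7]` and the product `C[C:5](O)([OH:7])/[C:6](N)=[CH:4]\O` with me. The forecaster thought at once of a hydroxyl group shifting from one end of a three-carbon unit to the other. The forecaster pictured the oxygen bridging the middle carbon at the transition state. What can you read off the drawings yourself? C4-O7 breaks. C5-O7 forms. C6-C5 drops to a single bond. C4-C6 rises to a double bond. The reacting atoms C4, C6, C5 and O7 make a ring of four atoms at the saddle point.

How did the forecast go on? The forecaster reasoned that the oxygen would have to carry its electron pair along, since no base and no outside nucleophile is at hand. The forecaster inferred that the carbon frame would take on cationic character and that the oxygen would become hydroxide-like. It reasoned that the remaining hydroxyl groups at both terminal carbons would steady that positive charge. In the forecaster's view the amino group on the middle carbon would add electron density to the whole unit. These groups were expected to bring the barrier down, while the four-membered bridge was expected to keep it from vanishing. The forecaster judged the two sides to be alike in type, so it expected a reaction energy close to zero and a central transition state. The breaking bond was expected to be stretched, and the forming bond was expected to be a little longer than the breaking one.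

Now to the calculation, geometry before energy. The saddle point shows 2.44 Å for C5-O7 and 2.39 Å for C4-O7 at the transition state. What do bond order and charge mean here? You need a convention: the bond orders are of Wiberg's kind, in the IAO basis and the charges are IAO charges, at B3LYP-D3(BJ)/def2-SVP on the data set's geometries. The calculation gives C5-O7 with a bond order of 0.24 at the transition state and C4-O7 with a bond order of 0.24. In the carbon frame it gives C6-C5 with a bond order of 1.24 and C4-C6 with a bond order of 1.51. How far has each carbon-oxygen bond come? C5-O7 has made 25% of its change in bond order, and C4-O7 has made 76% of its change in bond order. On the two as a pair: the two forming and breaking bonds have made 50% of their change in bond order on average. Where does the charge sit? The calculation gives a charge of -0.88 e on O7, beside a charge of 0.37 e on C5 and a charge of 0.14 e on C4.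

Then the energies, and you need a convention for them as well: unless something else is named, an energy here is an electronic energy at B3LYP-D3/TZVP in the gas phase, and a barrier is counted from the reactant as the data set optimised it on its own. The RGD1 data set reports no path followed from this saddle point at a DFT level; it assigned the saddle point to this reaction with a trained classifier; the energies, at B3LYP-D3/TZVP, are the set's own, and the bond orders and charges are ours, at B3LYP-D3(BJ)/def2-SVP on the set's geometries. How high is the climb? The calculation gives a barrier in electronic energy at B3LYP-D3/TZVP in the gas phase (above the reactant as the data set optimised it on its own) that comes to 51.4 kcal/mol. Between the two sides it gives a -2.0 kcal/mol reaction energy in electronic energy at B3LYP-D3/TZVP in the gas phase (between the molecules of the two sides, each as the data set optimised it on its own). For the way back it gives a 53.4 kcal/mol reverse barrier in electronic energy at B3LYP-D3/TZVP in the gas phase (above the product as the data set optimised it on its own).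

Now take the items one at a time. On the position of the saddle point: the blind forecast that the transition state would be central holds: the saddle point is central. On the forming bond: the blind forecast of 2.10 Å for C5-O7 at the transition state is 0.34 Å shorter than the calculated value. On the breaking bond: the forecast of 2.05 Å for C4-O7 is 0.34 Å shorter than the calculated value. On the height of the climb: the blind forecast of 32.0 kcal/mol for the barrier in electronic energy at B3LYP-D3/TZVP in the gas phase (above the reactant as the data set optimised it on its own) lies 19.4 kcal/mol under the calculated value.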